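`Clc1ccccc1[N:2]=[N+:5]=[N-:6].C/[CH:8]=[CH:4]/[N+](=O)[O-]`

What happens to the barrier when the aryl group on N2 of an azide is 2-chlorophenyl in place of 4-fluorophenyl?

The two reactions have to be seen first. With the chlorine on the ring the step is `Clc1ccccc1[N:2]=[N+:5]=[N-:6].C/[CH:8]=[CH:4]/[N+](=O)[O-]>>C[C@@H:8]1[N:6]=[N:5][N:2](c2ccccc2Cl)[C@H:4]1[N+](=O)[O-]`, and with the fluorine it is `Fc1ccc([N:2]=[N+:5]=[N-:6])cc1.C/[CH:8]=[CH:4]/[N+](=O)[O-]>>C[C@H:8]1[N:6]=[N:5][N:2](c2ccc(F)cc2)[C@@H:4]1[N+](=O)[O-]`. In both, the azide meets the same partner, `C/[CH:8]=[CH:4]/[N+](=O)[O-]`. C4 carries the nitro group and C8 the methyl group. Two bonds form, N2-C4 and N6-C8, and a ring of five atoms closes through N2, N5, N6, C8 and C4. The aryl group stands directly on N2, an atom that gains a bond. The chlorine sits on the ring carbon beside the one bonded to N2, and the fluorine on the ring carbon opposite it. Nothing else differs.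

Three things have to be known. How high is each barrier? What do the two new bonds look like at each transition state? Where does each step end?

Energies need a stated basis: unless something else is named, an energy here is an electronic energy at ωB97M-V/def2-TZVP on geometries from B3LYP-D3(BJ)/def2-SVP in the gas phase and a barrier is counted from the separated molecules. In the calculation, going from the 4-fluorophenyl member to the 2-chlorophenyl member lowers the barrier in electronic energy above the separated molecules at ωB97M-V/def2-TZVP//B3LYP-D3(BJ)/def2-SVP in the gas phase by 2.3 kcal/mol, from 18.7 kcal/mol to 16.4 kcal/mol.

An energy gap says nothing yet about structure. Begin with N2-C4, the bond made at the atom that carries the changed group, and keep N6-C8, at the other end of the azide, beside it. N6-C8 at the transition state of the 2-chlorophenyl member, 2.01 Å, is shorter than N2-C4, 2.11 Å. Next to that stands the other member: N6-C8 at the transition state of the 4-fluorophenyl member, 2.02 Å, is shorter than N2-C4, 2.13 Å.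

Bond orders are Wiberg bond orders in the IAO basis, at B3LYP-D3(BJ)/def2-SVP, and with them comes the measure that distances leave open: how far each bond has come on its way from reactants to product. Is there any gap between the members on that count? The two members are about the same in the N2-C4 distance, the N6-C8 distance, the share of its change in bond order that N2-C4 has made and the share of its change in bond order that N6-C8 has made, all at the transition state.

Where on the path do the saddle points sit? The transition state is early in both members.

And where does each step end? The reaction energy in electronic energy between the separate, relaxed molecules of the two sides at ωB97M-V/def2-TZVP//B3LYP-D3(BJ)/def2-SVP in the gas phase for the 4-fluorophenyl member, -31.0 kcal/mol, is higher than that for the 2-chlorophenyl member, -34.2 kcal/mol.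

One check remains for a sceptic: how do the two barriers stand at the method that gave the geometries? The barrier in electronic energy above the separated molecules at B3LYP-D3(BJ)/def2-SVP in the gas phase for the 2-chlorophenyl member, 10.9 kcal/mol, is lower than that for the 4-fluorophenyl member, 12.4 kcal/mol.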